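`CC(C)(c1ccccc1F)[C:4]#[CH:6].Cl[B:3](Cl)[Cl:5]>>CC(C)(c1ccccc1F)/[C:4](=[CH:6]/[B:3](Cl)Cl)[Cl:5]`

`CC(C)(OC(F)(F)F)[C:4]#[CH:6].Cl[B:3](Cl)[Cl:5]>>CC(C)(OC(F)(F)F)/[C:4](=[CH:6]/[B:3](Cl)Cl)[Cl:5]`

Each of the two reactions drawn here, read from left to right, is a haloboration of an alkyne, boron and the halogen adding to one side over four centres.

What stays the same in the 2-fluorophenyl member and the trifluoromethoxy member is the reacting core. In each, boron trichloride meets a terminal alkyne whose triple bond joins C6, the carbon that bears hydrogen, to C4, the internal carbon. The boron atom is B3, and Cl5 is the one of its three chlorine atoms that is transferred. C6-B3 forms, C4-Cl5 forms and B3-Cl5 breaks; C6-C4 is drawn triple in the alkyne and double in the product. C4 also bears a quaternary carbon, and two methyl groups stand on that carbon in both members. Its remaining substituent is the one group that is changed. In the 2-fluorophenyl member, this is a benzene ring joined through one ring carbon, with fluorine on the adjacent ring carbon. In the trifluoromethoxy member, it is an oxygen atom joined to a carbon that bears three fluorine atoms. This group stands on the carbon next to C4, so its attached atom lies two bonds from C4 and three from C6. Each product is an alkene with the quaternary carbon and Cl5 on C4, and with hydrogen and B3 on C6. B3 retains two chlorine atoms, and B3 and Cl5 stand on the same side of the C6-C4 double bond as drawn.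

The zero of both barriers is the separated molecules; the barriers are told in electronic energy, in the gas phase; no lower barrier is named where the two lie within 1.0 kcal/mol; the energies at both levels rest on the geometries optimised at B3LYP-D3(BJ)/def2-SVP. At B3LYP/def2-SVP one finds a barrier of 15.8 kcal/mol for the 2-fluorophenyl member and of 19.1 kcal/mol for the trifluoromethoxy member; the gap is 3.3 kcal/mol, and the lower barrier is the 2-fluorophenyl member's. For the 2-fluorophenyl member the barrier at B3LYP-D3(BJ)/def2-SVP is 6.6 kcal/mol, for the trifluoromethoxy member it is 10.8 kcal/mol: the 2-fluorophenyl member has the lower one, by 4.2 kcal/mol. Between B3LYP/def2-SVP and B3LYP-D3(BJ)/def2-SVP the two barriers move by -9.2 kcal/mol (the 2-fluorophenyl member) and -8.3 kcal/mol (the trifluoromethoxy member); the gap between the two, counted as the trifluoromethoxy member's barrier less the 2-fluorophenyl member's, changes from +3.3 kcal/mol to +4.2 kcal/mol, by 0.9 kcal/mol. For the 35 pairs counted in this class, which 39 reactions make up, a barrier's move has a median size of 7.3 kcal/mol, a gap's move one of 0.7 kcal/mol, and eight of ten gaps move by no more than 1.3 kcal/mol; 27 of the pairs have a gap that is called at B3LYP/def2-SVP: at B3LYP-D3(BJ)/def2-SVP the order is kept in 26 of these, turned round in none and too close to call in 1; this pair is among those counted. For a further pair of this class, the gap at B3LYP/def2-SVP carries over to B3LYP-D3(BJ)/def2-SVP as it is, within 1.3 kcal/mol in eight cases of ten; the barriers themselves move at least twice as far: 7.3 kcal/mol in the median against 0.7 kcal/mol; these numbers are on the change of level alone, not on how true either level is. With 0.9 kcal/mol, the move of this pair's gap lies within the 1.3 kcal/mol that eight of ten keep; the pair's order holds: the 2-fluorophenyl member has the lower barrier at B3LYP/def2-SVP and at B3LYP-D3(BJ)/def2-SVP.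

How often such an estimate holds was counted on some computed cases of the class; for further cases it may hold less often.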